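A: `C[CH:3]1C([C:15](N)=[O:1])[CH:7]1[NH2:14]>>[H]/[N:14]=[CH:7]/C1[C:15](N)([OH:1])[CH:3]1C` is the first reaction, and in it two bonds form and two break. C3-C15 forms and O1-H14 forms. C7-C3 breaks and N14-H14 breaks. `C[C:2]1=[N:13][C:5]1(C)[C:6]1(C)[N:11]=[CH:4]1>>C[C:2]1([N:11]2[CH:4]=[C:6]2C)[N:13]=[C:5]1C` is the second reaction, with one bond that forms and one that breaks. C2-N11 forms and C5-C6 breaks.

B: Say what hangs on the ring that holds C3 and C7 at the start.

A: The reactant is a ring of three carbon atoms with one group on each. C3 carries a methyl group. C7 carries the amino group, whose nitrogen is N14 and one of whose hydrogens is H14. The remaining ring carbon has no label and carries a primary amide group, with C15 the carbonyl carbon and O1 its oxygen.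

B: Follow H14 and the carbonyl group through to the product.

A: H14 leaves N14 and ends on O1. C15-O1 drops to a single bond, and the carbonyl group becomes a hydroxyl group. C15 ends with four single bonds: to O1, to the nitrogen of the former amide, to C3 and to the unlabelled carbon. C7-N14 rises to a double bond, and N14 keeps one hydrogen.

B: Then C7 is outside the carbon ring at the end.

A: Yes. C7 has left the ring and C15 has entered it. The product is again a ring of three carbon atoms. Its members are C3 with the methyl group, C15 with an amino and a hydroxyl group, and the unlabelled carbon, which now bears C7 and N14 as an imine group. New at the end are the imine and the hydroxyl group; gone are the carbonyl group and the amino group on C7.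

B: Now the two rings that hold C5 and C6.

A: The reactant is made of two three-membered rings, each with two carbons and one nitrogen, and each with a carbon-nitrogen double bond. One ring is C2, N13 and C5, with the double bond between C2 and N13 and a methyl group on each carbon. The other ring is C6, N11 and C4, with the double bond between N11 and C4, a methyl group on C6 and a hydrogen on C4. The bond from C5 to C6 joins the rings.

B: Name the double bonds at the end.

A: C2-N13 drops to a single bond and C5-N13 rises to a double bond, all within one ring. N11-C4 drops to a single bond and C6-C4 rises to a double bond, now between two carbons. N11 ends with three single bonds, to C4, C6 and C2. Each ring keeps its three atoms, and the link between the rings now runs from C2 to N11.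

B: Where are the two alike on the drawings, ring by ring and group by group?

A: Each has three-membered rings on both sides of the arrow, and in each the changing bonds trace a closed loop. In the first reaction the loop runs through C3, C15, O1, H14, N14 and C7. In the second reaction it runs through C2, N11, C4, C6, C5 and N13. They part in much: one has oxygen, amino groups and an all-carbon ring that is rebuilt, the other has nitrogen in rings that persist and all its hydrogens on carbon.

B: H14 is an atom to sort them by.

A: Sorted by the atoms at the ends of the changing bonds, one or more of the bonds that form or break in the first reaction end at a hydrogen atom, in the second reaction none does; both start from one molecule and end as one. Each barrier is counted from the minimum at the reactant end of the path; all stand at ωB97M-V/def2-TZVP on geometries from B3LYP-D3(BJ)/def2-SVP in the gas phase. A frequency calculation at B3LYP-D3(BJ)/def2-SVP gives the zero-point and thermal terms; the temperature is 298.15 K. For the first reaction, in kcal/mol: 62.1 in electronic energy, 58.8 with zero-point energy, 58.4 as an enthalpy, 59.5 as a free energy (harmonic, 1 atm), 59.3 as a free energy (low modes after Grimme, 1 M). From electronic energy to free energy, the second reaction's barrier in kcal/mol reads 61.0 (electronic energy), 59.2 (zero-point energy added), 59.0 (enthalpy), 60.0 (free energy, harmonic, 1 atm), 59.6 (free energy, low modes after Grimme, 1 M). A move of the standard state from 1 atm to 1 M changes neither free-energy barrier: one species goes in and one saddle point comes out in each reaction. Apart from the standard state, the last step moves the first reaction's barrier by -0.2 and the second's by -0.4 kcal/mol: the low modes' treatment after Grimme. In the calculation, adding zero-point energy moves the first reaction's barrier by -3.3 and the second reaction's by -1.8 kcal/mol: the first reaction's step is the lower by 1.5 kcal/mol.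

B: Count the bonds to hydrogen off the drawings, methyl groups included.

A: The reactant with the amide group has three on the methyl group, three on the ring carbons, two on N14 and two on the amide nitrogen. The reactant with the two nitrogen rings has nine on its three methyl groups and one on C4. Counted in the calculation, above 2,500 cm-1 the first reaction has ten modes in the reactant and nine at the saddle point, the second ten and ten; in both the first count equals the number of bonds to hydrogen atoms.

B: N14-H14 breaks and O1-H14 forms.

A: Weighed in two parts, the modes above 2,500 cm-1 move the first reaction's barrier by -5.6 and the second's by 0.0 kcal/mol: the first reaction's part is the lower by 5.6 kcal/mol; all other modes together move the first's by +2.3 and the second's by -1.8 kcal/mol. As in 79 of 100 pairs of this kind, the reaction with a hydrogen among the atoms whose bonds form or break has the lower zero-point step. The modes above 2,500 cm-1 are the stretches of the bonds to hydrogen; in the first reaction the hydrogen whose bond breaks has no such stretch at the saddle point, and that stretch's zero-point energy comes off the barrier.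

B: Now place the move of H14 from N14 to O1 among its own kind.

A: Across the whole body of calculations, among the 320 reactions from one molecule, where a hydrogen goes from nitrogen to oxygen, the zero-point step has a median of -3.6 and its first and last tenth at -4.7 and -2.2 kcal/mol: the first reaction's, -3.3 kcal/mol, lies between these two tenths. For the pair of nitrogen rings, the second reaction's zero-point step, -1.8 kcal/mol, lies between the first and the last tenth of the 5,257 reactions from one molecule with no hydrogen among the atoms whose bonds form or break: median -1.9, first and last tenth -3.3 and -0.8 kcal/mol.

B: End with the reaction of the amide group beside the reaction of the nitrogen rings.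

A: Side by side, the first reaction's barrier is the higher by 1.1 kcal/mol in electronic energy; in free energy (low modes after Grimme, 1 M) no more than 1.0 kcal/mol lies between the two.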